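The bonds to be made and broken stand in the labelled reaction `CC(C)[S@@:7](=[O:1])[S:3][CH2:9]c1ccc(Br)cc1>>CC(C)[S:7][OH:1].Brc1ccc([CH:9]=[S:3])cc1`: H9-O1 forms, while H9-C9 and S3-S7 break. As drawn, from left to right, this step is a syn elimination of a thiosulfinate over five centres, giving a thiocarbonyl compound and a sulfenic acid. The reactant `CC(C)[S@@:7](=[O:1])[S:3][CH2:9]c1ccc(Br)cc1` has two sulfur atoms bonded to each other. S7 carries the isopropyl group and O1, which is drawn with a double bond to it, and the configuration at S7 is drawn as defined. S3 links S7 to C9, a methylene carbon that bears two hydrogens, of which H9 is one, and a benzene ring with bromine para to C9. The atoms O1, S7, S3 and C9 form a chain, with H9 on its carbon end. At the saddle point these four atoms and H9 form a ring of five atoms. S7-O1 drops to a single bond, and O1 now bears the former H9 in the sulfenic acid `CC(C)SO`. C9-S3 rises to a double bond in `[S:3]=[CH:9]c1ccc(Br)cc1`, where C9 bears one hydrogen and the benzene ring. Counted from the reactant at its lowest located minimum: electronic energies, gas phase, geometries from B3LYP-D3(BJ)/def2-SVP throughout. Between B3LYP-D3(BJ)/def2-SVP and ωB97M-V/def2-TZVP this step's barrier moves by +11.1 kcal/mol: from 15.5 kcal/mol to 26.6 kcal/mol. In its class 96 steps are computed alike, median move +10.6 kcal/mol; the middle eight tenths reach from +9.5 kcal/mol to +11.8 kcal/mol: this step lies inside that span. The ωB97M-V/def2-TZVP barrier of a next step computed alike is estimated from its B3LYP-D3(BJ)/def2-SVP barrier by adding the class's median, and 1.2 kcal/mol is the allowance: eight of ten or more of the counted steps lay inside. This step's own barriers, 15.5 kcal/mol at B3LYP-D3(BJ)/def2-SVP and 26.6 kcal/mol at ωB97M-V/def2-TZVP, differ by 11.1 kcal/mol; the median puts the sum at 26.1 kcal/mol, a distance of 0.5 kcal/mol: within the allowance. This step does not belong to the 96 steps counted.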